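What can be read off before any energy is known? The hydrogen member, with its reacting atoms labelled, is drawn as `CCOC(=O)[C:1](=[O:3])[CH:9]=[C:6]=[O:2].[CH2:7]=[O:10]>>CCOC(=O)[C:1]1=[CH:9][C:6](=[O:2])[O:10][CH2:7][O:3]1`. On the left stands a chain that runs from the ketone oxygen O3 through C1 and C9 to the ketene carbon C6, with the ester group on C1. Beside it stands formaldehyde, with C7 double-bonded to O10. Two bonds form, O3-C7 and C6-O10. The product `CCOC(=O)C1=CC(=O)OCO1` holds a six-membered ring.

The other member has `[O:10]=[CH:7]C(F)(F)F` as its partner. The one change is a trifluoromethyl group in place of a hydrogen on C7. That group sits directly on an atom of a new bond, and one atom away from O10, the atom of the other new bond. The ester group and the ketene part stay the same in both members.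

What should such a group do? From the structures one would expect the lone pair on O10 to drive the reaction by attacking the very electrophilic C6. The forecaster reasoned that a trifluoromethyl group would drain that lone pair and raise the barrier. It expected C7 to become more electrophilic, but it judged this help to be partial, since that bond would form late. It expected a mild penalty from the size of the group as well. The forecaster concluded that the hydrogen member would have the lower barrier, and it guessed a size for the gap.

Now the barriers. The level is ωB97M-V/def2-TZVP//B3LYP-D3(BJ)/def2-SVP in the gas phase and the energies are given in electronic energy, unless something else is named; a barrier is counted from the separated molecules. The blind forecast that the hydrogen member would have the lower barrier does not hold: the barrier in electronic energy above the separated molecules at ωB97M-V/def2-TZVP//B3LYP-D3(BJ)/def2-SVP in the gas phase for the trifluoromethyl member, 3.6 kcal/mol, is lower than that for the hydrogen member, 4.9 kcal/mol. On the size of the gap, the blind forecast of 2.0 kcal/mol for the gap by which the hydrogen member would lie below the other, both barriers taken in electronic energy above the separated molecules at ωB97M-V/def2-TZVP//B3LYP-D3(BJ)/def2-SVP in the gas phase, came out 3.3 kcal/mol too large. From one member to the other, the barrier in electronic energy above the separated molecules at ωB97M-V/def2-TZVP//B3LYP-D3(BJ)/def2-SVP in the gas phase of the trifluoromethyl member lies 1.3 kcal/mol below that of the hydrogen member.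

What differs at the two transition states? Charges are IAO charges and bond orders are Wiberg bond orders in the IAO basis, at B3LYP-D3(BJ)/def2-SVP. The transition state is early in both members.

The group stands on C7. The next bond to ask about is O3-C7, which ends on that carbon. How long is it? O3-C7 at the transition state of the trifluoromethyl member, 1.97 Å, is shorter than that bond at the transition state of the hydrogen member, 2.18 Å. And the other forming bond, the one from O10? C6-O10 at the transition state of the hydrogen member, 2.11 Å, is longer than that bond at the transition state of the trifluoromethyl member, 2.07 Å. How do the two distances compare inside one transition state? O3-C7 at the transition state of the hydrogen member, 2.18 Å, is longer than C6-O10, 2.11 Å, while O3-C7 at the transition state of the trifluoromethyl member, 1.97 Å, is shorter than C6-O10, 2.07 Å. By these distances, O3-C7 in the trifluoromethyl member forms earlier than the forecaster had guessed.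

What charge sits on the carbon that carries the group, and on its oxygen? The charge on C7 at the transition state of the hydrogen member, 0.17 e, is more negative than that at the transition state of the trifluoromethyl member, 0.24 e, and the charge on O10 at the transition state of the hydrogen member, -0.39 e, is more positive than that at the transition state of the trifluoromethyl member, -0.43 e. At the ketone oxygen, the charge on O3 at the transition state of the hydrogen member, -0.40 e, and that at the transition state of the trifluoromethyl member, -0.38 e, are about the same.

Where does the step end? The reaction energy in electronic energy between the separate, relaxed molecules of the two sides at ωB97M-V/def2-TZVP//B3LYP-D3(BJ)/def2-SVP in the gas phase for the hydrogen member, -32.3 kcal/mol, is lower than that for the trifluoromethyl member, -29.8 kcal/mol.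

Does the order of the barriers stay the same with a second energy for the same structures? The barrier in electronic energy above the separated molecules at B3LYP-D3(BJ)/def2-SVP in the gas phase for the trifluoromethyl member, -2.7 kcal/mol, is lower than that for the hydrogen member, -0.4 kcal/mol.

Does the O3-C7 distance at the transition state go along with the barrier in this pair?

In this pair the lower barrier in electronic energy above the separated molecules at ωB97M-V/def2-TZVP//B3LYP-D3(BJ)/def2-SVP in the gas phase goes with the shorter O3-C7 distance at the transition state.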